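The bonds to be made and broken stand in `FC(F)C[C:5]#[CH:4].C[B:1](Cl)[Cl:8]>>C[B:1](Cl)/[CH:4]=[C:5](/CC(F)F)[Cl:8]`: C4-B1 forms, C5-Cl8 forms, and B1-Cl8 breaks. C4 is the terminal alkyne carbon and keeps its hydrogen, while C5 carries the chain that ends in two fluorine atoms. B1 starts with a methyl group and two chlorine atoms, and ends with the methyl group, one chlorine atom and the new link to C4. Cl8 is the chlorine that travels, from B1 to C5. C4-C5 is drawn as a triple bond on the left and as a double bond on the right. As drawn, from left to right, this step is a haloboration of an alkyne, boron and the halogen adding to one side over four centres.

What has to be known before anyone quotes a barrier for this step? Three things stay open. From which point on the path is the climb counted? How much of the number belongs to the method of calculation? What happens to it once the molecules are surrounded by a medium? Each question needs a stated convention to begin from: here the level is ωB97M-V/def2-TZVP//B3LYP-D3(BJ)/def2-SVP in the gas phase, energies are told in electronic energy and a barrier is measured from the separated molecules, save where something else is named. On that footing the step faces a 17.9 kcal/mol barrier at ωB97M-V/def2-TZVP//B3LYP-D3(BJ)/def2-SVP in the gas phase, in electronic energy, above the separated molecules.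

Is the pair of separated molecules a fair zero? The two partners also meet in a complex, the minimum at the reactant end of the path, and that minimum is a starting point of its own. From there the step faces a 21.7 kcal/mol barrier at ωB97M-V/def2-TZVP//B3LYP-D3(BJ)/def2-SVP in the gas phase, in electronic energy, above the complex of the two partners. How far apart do the two zeros lie? Counted from the complex of the two partners the barrier in electronic energy at B3LYP-D3(BJ)/def2-SVP in the gas phase is 6.7 kcal/mol higher than counted from the separated molecules. One caution: in a basis of this size each partner borrows the other's basis functions once the two are close, which lowers the complex and the transition state by a few kcal/mol against the separated molecules (basis-set superposition).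

Now the method. Hold the structures fixed and ask what each level makes of them: one set of structures, the saddle point and the minima on both sides as optimised at B3LYP-D3(BJ)/def2-SVP, gives a barrier in electronic energy above the separated molecules in the gas phase of 14.1 kcal/mol at B3LYP-D3(BJ)/def2-SVP, 17.5 kcal/mol at B3LYP-D3(BJ)/def2-TZVP, 19.3 kcal/mol at M06-2X/6-311+G(d,p), 16.5 kcal/mol at ωB97X-D/def2-SVP and 17.9 kcal/mol at ωB97M-V/def2-TZVP. Going from B3LYP-D3(BJ)/def2-SVP to B3LYP-D3(BJ)/def2-TZVP//B3LYP-D3(BJ)/def2-SVP, in electronic energy in the gas phase, raises the barrier, counted from the separated molecules, by 3.4 kcal/mol. Likewise, going from B3LYP-D3(BJ)/def2-SVP to M06-2X/6-311+G(d,p)//B3LYP-D3(BJ)/def2-SVP, in electronic energy in the gas phase, raises the barrier, counted from the separated molecules, by 5.2 kcal/mol. And going from B3LYP-D3(BJ)/def2-SVP to ωB97X-D/def2-SVP//B3LYP-D3(BJ)/def2-SVP, in electronic energy in the gas phase, raises the barrier, counted from the separated molecules, by 2.4 kcal/mol.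

The medium comes last. No atom in the structures as drawn carries a formal charge. What does a continuum around them do to the count? Two solvents each come with two models. In the first solvent, the barrier, counted from the separated molecules, falls by 3.3 kcal/mol on the way from the gas phase into a conductor-like polarizable continuum model of acetonitrile, at B3LYP-D3(BJ)/def2-SVP, in electronic energy. With its second model, the barrier, counted from the separated molecules, falls by 3.5 kcal/mol on the way from the gas phase into the SMD (solvation model based on density) continuum model of acetonitrile, at B3LYP-D3(BJ)/def2-SVP, in electronic energy. In the other solvent, the barrier, counted from the separated molecules, falls by 1.7 kcal/mol on the way from the gas phase into a conductor-like polarizable continuum model of toluene, at B3LYP-D3(BJ)/def2-SVP, in electronic energy. With its second model, the barrier, counted from the separated molecules, falls by 1.7 kcal/mol on the way from the gas phase into the SMD (solvation model based on density) continuum model of toluene, at B3LYP-D3(BJ)/def2-SVP, in electronic energy.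

Where does the step lead? Boron now sits on C4 and chlorine on C5. The step closes with a -12.5 kcal/mol reaction energy at B3LYP-D3(BJ)/def2-SVP in the gas phase, in electronic energy, between the minima at the two ends of the path. The path ends with a -11.3 kcal/mol reaction energy at ωB97M-V/def2-TZVP//B3LYP-D3(BJ)/def2-SVP in the gas phase, in electronic energy, between the minima at the two ends of the path.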